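Let us read this step straight off the drawing: `COC[C:7](=[CH2:9])[N-:2][N+:1]#[C:6]c1ccccc1>>COC[C:7]1=[N:2][N:1]=[C:6](c2ccccc2)[CH2:9]1`. On the left, C7 carries a methoxymethyl group and is joined by a double bond to C9, a terminal methylene. C7 also carries N2, which has the formal negative charge. N2 is bonded to N1, which has the formal positive charge, and N1 is triply bonded to C6. The phenyl ring sits on C6, so you have one end of the chain with a substituent and the other end, C9, with only its two hydrogens.

The step drawn here, read from left to right, is a 1,5-electrocyclisation of an N-vinyl nitrile imine.

Now look at what the two drawings ask of you. C6-C9 forms, and it is the one new bond in the step. The chain runs from C9 through C7, N2 and N1 to C6, and this new bond joins its two ends. The drawing on the right holds a five-membered ring. In it N2-C7 rises to a double bond and C7-C9 drops to a single bond. C6-N1 is drawn triple on the left and double on the right, while N2-N1 is drawn single on both sides. The methoxymethyl group stays on C7, the phenyl ring stays on C6, and the right-hand structure carries no formal charges.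

You need two conventions to follow the path. Unless something else is named, an energy here is an electronic energy at B3LYP-D3(BJ)/def2-SVP in the gas phase, and a barrier is counted from the minimum at the reactant end of the path. The bond orders are of Wiberg's kind, in the IAO basis and the charges are IAO charges.

Keep your eye on C6 and C9, the atoms of the new bond, as we walk from the reactant end. Where does the transition state lie? The transition state comes at 32% of the stretch of the path in which the bonds change. C6-C9 is the bond to look at there: at 32% of the stretch of the path in which the bonds change the electronic energy at B3LYP-D3(BJ)/def2-SVP in the gas phase is 16.7 kcal/mol above the minimum at the reactant end of the path, with C6-C9 at 2.41 Å (bond order 0.32). How do you class this transition state? Judged by how far the bond change has come at the transition state, 27% (under 40% early, over 60% late), the transition state is early; the per cent of the stretch says where it lies on the way, which is another measure. How high is the barrier? The calculation gives a barrier of 16.7 kcal/mol in electronic energy above the minimum at the reactant end of the path at B3LYP-D3(BJ)/def2-SVP in the gas phase. Beside it stands a barrier of 13.1 kcal/mol in electronic energy above the minimum at the reactant end of the path at ωB97M-V/def2-TZVP//B3LYP-D3(BJ)/def2-SVP in the gas phase. The path has a single stage.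

Now stay with C6-C9: at 99% of the stretch of the path in which the bonds change the electronic energy at B3LYP-D3(BJ)/def2-SVP in the gas phase is 23.1 kcal/mol below the minimum at the reactant end of the path, with C6-C9 at 1.65 Å (bond order 0.96). At 99% of that stretch the path is not yet at its end: the energy there lies 16.8 kcal/mol above the minimum at the product end of the path. The step has a reaction energy in electronic energy between the minima at the two ends of the path at B3LYP-D3(BJ)/def2-SVP in the gas phase that comes to -39.9 kcal/mol. B3LYP-D3(BJ)/def2-SVP puts this step's reaction energy too high: on the same geometries ωB97M-V/def2-TZVP gives -51.4 kcal/mol.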